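I read the groups off the drawing. Here is the phenylsulfonyl member: `O=S(=O)(c1ccccc1)[N:6]=[N+:3]=[N-:2].C/[CH:8]=[CH:5]\CC#N>>C[C@H:8]1[N:6](S(=O)(=O)c2ccccc2)[N:3]=[N:2][C@H:5]1CC#N`. N6 carries the phenylsulfonyl group. In the other member the azide is `C[Si](C)(C)[N:6]=[N+:3]=[N-:2]`, with a trimethylsilyl group on N6. That is the one change, and it sits on an atom that takes a new bond. The alkene stays the same: C8 bears the methyl group and C5 bears the cyanomethyl group. N6-C8 forms and N2-C5 forms, and a five-membered ring closes.

What would the change do? The forecaster reasoned that the phenylsulfonyl group would pull density out of the azide and lower its empty orbital. That orbital should pair well with the filled orbital of this alkene. The forecaster expected the trimethylsilyl group to do the opposite and push density onto N6. Neither frontier pairing would then be well matched. The forecaster concluded that the phenylsulfonyl member would have the lower barrier. It guessed a size for the gap as well.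

Now the energies: here the level is ωB97M-V/def2-TZVP//B3LYP-D3(BJ)/def2-SVP in the gas phase, energies are told in electronic energy and a barrier is measured from the separated molecules, save where something else is named. The blind forecast that the phenylsulfonyl member would have the lower barrier holds: the barrier in electronic energy above the separated molecules at ωB97M-V/def2-TZVP//B3LYP-D3(BJ)/def2-SVP in the gas phase for the phenylsulfonyl member, 17.1 kcal/mol, is lower than that for the trimethylsilyl member, 21.6 kcal/mol. On the size of the gap, the blind forecast of 4.0 kcal/mol for the gap by which the phenylsulfonyl member would lie below the other, both barriers taken in electronic energy above the separated molecules at ωB97M-V/def2-TZVP//B3LYP-D3(BJ)/def2-SVP in the gas phase, came out 0.5 kcal/mol too small, which counts as a hit. Across the pair, the barrier in electronic energy above the separated molecules at ωB97M-V/def2-TZVP//B3LYP-D3(BJ)/def2-SVP in the gas phase of the phenylsulfonyl member lies 4.5 kcal/mol below that of the trimethylsilyl member.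

I turn to the transition states and start at the changed atom. The group stands on N6. The bond to ask about is N6-C8. Computed at the two saddle points, N6-C8 at the transition state of the phenylsulfonyl member, 2.18 Å, is longer than that bond at the transition state of the trimethylsilyl member, 2.11 Å. Next I want that bond's progress. Bond orders are Wiberg bond orders in the IAO basis, at B3LYP-D3(BJ)/def2-SVP. The share of its change in bond order that N6-C8 has made at the transition state of the phenylsulfonyl member, 31%, is smaller than that at the transition state of the trimethylsilyl member, 39%.

Then I go to the other end of the azide. There the new bond is N2-C5. The share of its change in bond order that N2-C5 has made at the transition state of the trimethylsilyl member, 41%, and that at the transition state of the phenylsulfonyl member, 38%, are about the same.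

Now I set the two new bonds of each member against each other, beginning with phenylsulfonyl. N2-C5 at the transition state of the phenylsulfonyl member, 2.12 Å, is shorter than N6-C8, 2.18 Å. I do the same with trimethylsilyl. N6-C8 at the transition state of the trimethylsilyl member, 2.11 Å, and N2-C5, 2.09 Å, are about the same.

Where do both saddle points stand on the path? The transition state is early in both members. And where does the step end? The reaction energy in electronic energy between the separate, relaxed molecules of the two sides at ωB97M-V/def2-TZVP//B3LYP-D3(BJ)/def2-SVP in the gas phase for the trimethylsilyl member, -26.4 kcal/mol, is higher than that for the phenylsulfonyl member, -31.2 kcal/mol. One more pair of barriers belongs here: the barrier in electronic energy above the separated molecules at B3LYP-D3(BJ)/def2-SVP in the gas phase for the phenylsulfonyl member, 9.2 kcal/mol, is lower than that for the trimethylsilyl member, 14.9 kcal/mol.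

Does the N6-C8 distance at the transition state go along with the barrier here?

In this pair the lower barrier in electronic energy above the separated molecules at ωB97M-V/def2-TZVP//B3LYP-D3(BJ)/def2-SVP in the gas phase goes with the longer N6-C8 distance at the transition state.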